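In `CC/[CH:6]=[N+:3](/C)[O-:8].C[C:2](C)=[CH2:1]>>CC[C@H:6]1[N:3](C)[O:8][CH2:1][C:2]1(C)C`, C6 carries an ethyl group and one hydrogen, N3 carries a methyl group and a formal positive charge, and O8 carries a formal negative charge; on the other partner, C2 carries two methyl groups and C1 is a methylene end. As drawn, from left to right, this step is a 1,3-dipolar cycloaddition of a nitrone to an alkene. Two bonds form, C6-C2 and O8-C1, while C6-N3 and C2-C1 each drop to a single bond. The product is a ring of five atoms: C6, N3, O8, C1 and C2.

From these structures, the forecaster reasoned that the nitrone would have to give up its delocalization while both partners distort toward pyramidal geometry. The ethyl group and the methyl group on the nitrone should add little electronic change. The forecaster expected the two methyl groups on C2 to make the alkene slightly more nucleophilic. They should also bring nonbonded contacts to the forming C6-C2 bond.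

What follows is electronic energy at ωB97M-V/def2-TZVP on geometries from B3LYP-D3(BJ)/def2-SVP in the gas phase, with each barrier counted from the separated molecules, wherever nothing else is named. The climb to the saddle point comes out as a 21.6 kcal/mol barrier in electronic energy above the separated molecules at ωB97M-V/def2-TZVP//B3LYP-D3(BJ)/def2-SVP in the gas phase. The blind forecast of 15.0 kcal/mol for the barrier in electronic energy above the separated molecules at ωB97M-V/def2-TZVP//B3LYP-D3(BJ)/def2-SVP in the gas phase turned out 6.6 kcal/mol too low.

The same saddle point can be quoted in other kinds of energy. The first correction gives a 23.2 kcal/mol barrier in electronic energy with zero-point energy above the separated molecules at ωB97M-V/def2-TZVP//B3LYP-D3(BJ)/def2-SVP in the gas phase. Next comes a 22.4 kcal/mol barrier in enthalpy above the separated molecules at ωB97M-V/def2-TZVP//B3LYP-D3(BJ)/def2-SVP in the gas phase. The step to free energy brings a 36.2 kcal/mol barrier in free energy (harmonic, 1 atm) above the separated molecules at ωB97M-V/def2-TZVP//B3LYP-D3(BJ)/def2-SVP in the gas phase. The treatment of low modes after Grimme gives each vibration an entropy between that of a harmonic oscillator and that of a free rotor, closer to the rotor the softer the vibration, while zero-point energy and enthalpy stay harmonic. That treatment yields a 36.4 kcal/mol barrier in free energy (low modes after Grimme, 1 atm) above the separated molecules at ωB97M-V/def2-TZVP//B3LYP-D3(BJ)/def2-SVP in the gas phase. A change of standard state brings a 34.3 kcal/mol barrier in free energy (harmonic, 1 M) above the separated molecules at ωB97M-V/def2-TZVP//B3LYP-D3(BJ)/def2-SVP in the gas phase. With the low-mode treatment as well, the calculation arrives at a 34.5 kcal/mol barrier in free energy (low modes after Grimme, 1 M) above the separated molecules at ωB97M-V/def2-TZVP//B3LYP-D3(BJ)/def2-SVP in the gas phase.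

The zero of the count can move too, to the pair of partners held in contact at the reactant end of the path. From there the climb comes out as a 25.3 kcal/mol barrier in electronic energy above the complex of the two partners at ωB97M-V/def2-TZVP//B3LYP-D3(BJ)/def2-SVP in the gas phase. The free-energy counterpart is a 28.2 kcal/mol barrier in free energy (low modes after Grimme, 1 M) above the complex of the two partners at ωB97M-V/def2-TZVP//B3LYP-D3(BJ)/def2-SVP in the gas phase.

What remains is where the step leads. The forecaster expected the step to release energy because two pi bonds would become two sigma bonds. It reasoned that the lost delocalization of the nitrone and the three substituents on adjacent ring carbons would temper that release.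

The path ends with a reaction energy that comes to -19.1 kcal/mol in electronic energy between the minima at the two ends of the path at B3LYP-D3(BJ)/def2-SVP in the gas phase. The step shows a reaction energy that comes to -24.7 kcal/mol in electronic energy between the minima at the two ends of the path at ωB97M-V/def2-TZVP//B3LYP-D3(BJ)/def2-SVP in the gas phase. It also shows a reaction energy that comes to -28.5 kcal/mol in electronic energy between the separate, relaxed molecules of the two sides at ωB97M-V/def2-TZVP//B3LYP-D3(BJ)/def2-SVP in the gas phase. The blind forecast of -30.0 kcal/mol for the reaction energy in electronic energy between the separate, relaxed molecules of the two sides at ωB97M-V/def2-TZVP//B3LYP-D3(BJ)/def2-SVP in the gas phase turned out 1.5 kcal/mol too low, which counts as a hit.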